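The forecaster could see two drawn structures, the list of bonds that change, and the question asked; it could see no energy, no length and no bond order. The reaction as drawn is `C[N-:4][N+:1]#[C:8]C(F)(F)F.CO[C:2](C)=[CH2:6]>>CO[C@:2]1(C)[N:4](C)[N:1]=[C:8](C(F)(F)F)[CH2:6]1`. To fix the names, partner A is `C[N-:4][N+:1]#[C:8]C(F)(F)F`, which bears N1, N4 and C8, and partner B is `[CH2:6]=[C:2](C)OC`, which bears C2 and C6. In partner A a methyl group sits on the formally negative N4, N1 carries the formal positive charge, and the trifluoromethyl group sits on C8. In partner B the methoxy group and a methyl group both sit on C2, while C6 is a plain methylene end. C8-C6 forms and N4-C2 forms, and the product is a five-membered ring.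

The forecaster reasoned that the trifluoromethyl group would make C8 the end that takes up electrons. It reasoned that the methoxy oxygen would push electron density onto C6. With these two ends suited to each other, the forecaster expected C8-C6 to be the shorter of the two new contacts at the saddle point. N4 was expected only to begin its approach to C2, which the forecaster thought would be slowed by its methyl and methoxy groups. The forecaster argued that a pairing of this kind should cost little to set going, and that the trifluoromethyl group would bring the cost down further. From the small climb it inferred that the saddle point should come early, with both new bonds still long.

Now to the optimised saddle point, where the reacting atoms form a ring of five. One new contact there is C8-C6 measuring 2.26 Å at the transition state, against C8-C6 measuring 1.50 Å at the product end of the path. The blind forecast of 2.15 Å for C8-C6 at the transition state came out 0.11 Å too short, which counts as a hit. The other contact is N4-C2 measuring 2.86 Å, against N4-C2 measuring 1.48 Å at the product end of the path. On this second distance, the blind forecast of 2.60 Å for N4-C2 at the transition state came out 0.26 Å too short.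

How far have the bonds themselves come? A word on the measure: by bond order is meant the Wiberg bond order in the IAO basis, at B3LYP-D3(BJ)/def2-SVP. In the calculation C8-C6 has covered 26% of the way to its product bond order at the transition state, and N4-C2 has covered 8% of the way to its product bond order. The motion across the saddle point has a single imaginary frequency of 269i cm-1, and C8-C6 makes up 88% of the stretching of the two forming bonds in the imaginary mode. Over both bonds, the two forming bonds have made 17% of their change in bond order on average at the transition state. As for where the saddle point lies on the path, the blind forecast that the transition state would be early holds: this is an early transition state.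

That leaves the energies, with the convention stated once: what follows is electronic energy at ωB97M-V/def2-TZVP on geometries from B3LYP-D3(BJ)/def2-SVP in the gas phase wherever nothing else is named, with each barrier counted from the complex of the two partners. The ring closure comes out with a reaction energy of -69.9 kcal/mol in electronic energy between the minima at the two ends of the path at ωB97M-V/def2-TZVP//B3LYP-D3(BJ)/def2-SVP in the gas phase. The height of the climb depends on the method used, and with the saddle point and the minima on both sides kept as optimised at B3LYP-D3(BJ)/def2-SVP, the barrier in electronic energy above the complex of the two partners in the gas phase comes to 8.4 kcal/mol at B3LYP-D3(BJ)/def2-SVP, 7.3 kcal/mol at B3LYP-D3(BJ)/6-31G(d), 9.6 kcal/mol at M06-2X/6-311+G(d,p), 9.6 kcal/mol at M06-2X/6-31G(d) and 10.3 kcal/mol at ωB97M-V/def2-TZVP. The blind forecast of 9.5 kcal/mol for the barrier in electronic energy above the complex of the two partners at ωB97M-V/def2-TZVP//B3LYP-D3(BJ)/def2-SVP in the gas phase came out 0.8 kcal/mol too low, which counts as a hit.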